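What can be read off `C/[C:6](O)=[C:9](/N)[C:2](O)=[O:3]` before any energy is asked for? C6 carries a methyl group and a hydroxyl group and is drawn with a double bond to C9. C9 carries an amino group and is joined to C2, the carbon of the carboxylic acid group. C2 holds a hydroxyl group of its own and the carbonyl oxygen O3. In `C[C:6]1(O)[O:3][C:2](O)=[C:9]1N` the oxygen O3 is bonded to C6, so a ring of four atoms as drawn closes, with the methyl and hydroxyl groups still on C6.

Which bonds have to change for that? C6-O3 forms, and it is the only new bond. C9-C6 drops to a single bond. C2-C9 rises to a double bond. C2-O3 drops to a single bond. At the saddle point the reacting atoms C6, C9, C2 and O3 form a ring of four atoms.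

A sceptic now needs to know what is being counted, and from where. For everything below, the level is B3LYP-D3(BJ)/def2-SVP in the gas phase and the energies are given in electronic energy, unless something else is named; a barrier is counted from the minimum at the reactant end of the path. The saddle point and the minima on both sides were optimised at that level, and every other level is a single point on those structures.

How high is the climb to the saddle point, and how does the number differ from one level to another? As the calculation has it, the barrier in electronic energy above the minimum at the reactant end of the path in the gas phase, always with the saddle point and the minima on both sides as optimised at B3LYP-D3(BJ)/def2-SVP, comes to 55.9 kcal/mol at B3LYP-D3(BJ)/def2-SVP, 55.4 kcal/mol at B3LYP/def2-SVP, 53.4 kcal/mol at M06-2X/def2-TZVP and 51.6 kcal/mol at ωB97M-V/def2-TZVP.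

What does the closed ring cost against the open chain? At the geometry's own level the calculation returns a reaction energy of 51.0 kcal/mol in electronic energy between the minima at the two ends of the path at B3LYP-D3(BJ)/def2-SVP in the gas phase. Leaving the dispersion term away leads to a reaction energy of 50.2 kcal/mol in electronic energy between the minima at the two ends of the path at B3LYP/def2-SVP//B3LYP-D3(BJ)/def2-SVP in the gas phase. The next level yields a reaction energy of 44.2 kcal/mol in electronic energy between the minima at the two ends of the path at M06-2X/def2-TZVP//B3LYP-D3(BJ)/def2-SVP in the gas phase. The fourth level comes out with a reaction energy of 44.4 kcal/mol in electronic energy between the minima at the two ends of the path at ωB97M-V/def2-TZVP//B3LYP-D3(BJ)/def2-SVP in the gas phase.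

How far does each of the other barriers stand from the one at the level of the geometry? Taking the levels in the same order, going from B3LYP-D3(BJ)/def2-SVP to B3LYP/def2-SVP//B3LYP-D3(BJ)/def2-SVP, in electronic energy in the gas phase, moves the barrier, counted from the minimum at the reactant end of the path, by 0.4 kcal/mol, which counts as about the same. For the next one, going from B3LYP-D3(BJ)/def2-SVP to M06-2X/def2-TZVP//B3LYP-D3(BJ)/def2-SVP, in electronic energy in the gas phase, lowers the barrier, counted from the minimum at the reactant end of the path, by 2.5 kcal/mol. And for the fourth, going from B3LYP-D3(BJ)/def2-SVP to ωB97M-V/def2-TZVP//B3LYP-D3(BJ)/def2-SVP, in electronic energy in the gas phase, lowers the barrier, counted from the minimum at the reactant end of the path, by 4.3 kcal/mol.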